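Which bonds does the step `O=[N+]([O-])c1cccc(-[c:4]2[o:8][c:6](=O)[n:9](C3CC3)[n:1]2)c1>>O=[C:6]=[O:8].O=[N+]([O-])c1cccc([C:4]#[N+:1][N-:9]C2CC2)c1` break, what stands on its reacting atoms, and what barrier does it have?

The step drawn here, read from left to right, is a loss of carbon dioxide from a 1,3,4-oxadiazol-2(3H)-one to a nitrile imine.

C4-O8 and N9-C6 are the two bonds that have to be broken, and both lie in the heterocyclic ring. The step joins no pair of atoms that start apart. The reactant's five-membered ring runs C4, O8, C6, N9, N1 and closes through the bond from N1 to C4. C4 is the ring carbon that carries the phenyl ring, and on that phenyl ring a nitro group stands meta to C4. C6 is a carbonyl carbon bearing an exocyclic oxygen by a double bond. N9 bears the cyclopropyl group, and N1 carries no substituent. With C4-O8 and N9-C6 broken, C6 leaves the ring with both oxygens as carbon dioxide, where C6-O8 rises to a double bond. The other product, `O=[N+]([O-])c1cccc([C:4]#[N+:1][N-:9]C2CC2)c1`, is an open chain; what is new in it is the triple bond C4-N1, with a formal positive charge on N1 and a formal negative charge on N9, so that C4 now bears the aryl group and that triple bond alone.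

On geometries from B3LYP-D3(BJ)/def2-SVP throughout: electronic energies in the gas phase, with barriers from the reactant at its lowest located minimum. Between B3LYP-D3(BJ)/def2-SVP and B3LYP-D3(BJ)/def2-TZVP this step's barrier moves by -2.8 kcal/mol: from 56.2 kcal/mol to 53.4 kcal/mol. Computed alike, 111 steps of its class show a median move of -2.8 kcal/mol; the middle eight tenths reach from -3.3 kcal/mol to -2.5 kcal/mol: this step lies inside that span. On a next step computed alike the B3LYP-D3(BJ)/def2-SVP barrier and the class's median together estimate the barrier that B3LYP-D3(BJ)/def2-TZVP would give, allowance 0.5 kcal/mol: of the steps counted, eight of ten or more bear that out. Taken as it is, this step's barrier at B3LYP-D3(BJ)/def2-SVP misses the one at B3LYP-D3(BJ)/def2-TZVP by 2.8 kcal/mol; once the median is added the distance is 0.0 kcal/mol (the sum: 53.4 kcal/mol): within the allowance. This step is not among the 111 steps counted. On the same geometries the more reliable ωB97M-V/def2-TZVP gives this step a barrier of 63.2 kcal/mol.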